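Which bonds change in the step `C[C:9]#[N+:2][S-:7].CO[C:4]1=[CH:1]CCCC1=O>>CO[C@@:4]12C(=O)CCC[C@@H:1]1[C:9](C)=[N:2][S:7]2`, and how high is its barrier? As drawn, from left to right, this step is a 1,3-dipolar cycloaddition of a nitrile sulfide to an alkene.

In the nitrile sulfide `C[C:9]#[N+:2][S-:7]`, the three reacting atoms form a chain from C9 through N2 to S7. C9 carries a methyl group and is joined to N2 by a triple bond. N2 bears the formal positive charge, and S7, at the open end of the chain, bears the formal negative charge. The alkene `CO[C:4]1=[CH:1]CCCC1=O` is a six-membered carbon ring whose one ring double bond is C1-C4. C4 carries a methoxy group and stands next to the ring's ketone carbon. C1 carries one hydrogen and stands next to a ring methylene.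

The labels pair the ends of the two molecules: C9 meets C1, and S7 meets C4. Two bonds form in the same step, C9-C1 and S7-C4. C1-C4 drops to a single bond. C9-N2 is drawn as a triple bond in the nitrile sulfide and as a double bond in the product. Every atom of both molecules stays in the product, and C1 keeps its hydrogen.

The product `CO[C@:4]12[S:7][N:2]=[C:9](C)[C@H:1]1CCCC2=O` holds a new five-membered ring of S7, N2, C9, C1 and C4, fused to the six-membered ring along C1-C4. N2 and S7 carry no formal charge there. C4 now bears sulfur, the methoxy oxygen, the ketone carbon and C1, while C1 bears C9, C4, its hydrogen and the ring methylene. Both are drawn as stereocentres.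

Geometries from B3LYP-D3(BJ)/def2-SVP; on them electronic energies in the gas phase, barriers from the complex of the two partners. The barriers here count from the complex to which the two molecules first bind: at B3LYP-D3(BJ)/def2-SVP it lies 9.3 kcal/mol below them, and from them the barrier would read -1.1 kcal/mol, a negative number. The depth of the complex is no sharp number here: in a double-zeta basis close partners borrow each other's basis functions, and that lowers both the complex and the transition state by a few kcal/mol against the separated molecules. +4.3 kcal/mol: by so much this step's barrier moves from B3LYP-D3(BJ)/def2-SVP, 8.2 kcal/mol, to ωB97M-V/def2-TZVP, 12.5 kcal/mol. Over 667 steps of the class, computed alike, that change has a median of +2.8 kcal/mol; its middle eight tenths run from +1.7 kcal/mol to +4.0 kcal/mol: this step lies over the upper end of that span. The barrier at B3LYP-D3(BJ)/def2-SVP with the class's median added came within 1.2 kcal/mol of the barrier at ωB97M-V/def2-TZVP in eight of ten or more of these steps: allow for as much on a next step of the class. On this step itself 8.2 kcal/mol with the median added gives 11.0 kcal/mol, 1.5 kcal/mol from the 12.5 kcal/mol at ωB97M-V/def2-TZVP: outside that allowance; without the median added the miss is 4.3 kcal/mol; this step is itself among the 667 steps counted.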